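`Clc1ccccc1/[N:6]=[CH:8]/[CH:7]=[N+:2]=[N-:1]`

What sits at the reacting atoms, straight from the drawing: N6 carries an ortho-chlorophenyl group, and N1 is the terminal nitrogen of a diazo group, in `Clc1ccccc1/[N:6]=[CH:8]/[CH:7]=[N+:2]=[N-:1]` on the left and `Clc1ccccc1-[n:6]1[n:1][n:2][cH:7][cH:8]1` on the right. The step drawn here, read from left to right, is a ring closure of an alpha-diazoimine to a 1,2,3-triazole.

On the left, an open chain runs from the aryl ring through N6, C8, C7 and N2 to N1. N6 is the imine nitrogen, double-bonded to C8. C8 and C7 each carry one hydrogen, and C7 is the diazo carbon, double-bonded to N2. N2 has the formal positive charge and N1 the formal negative one. The chlorine sits on the ring carbon next to the one bonded to N6.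

The molecule on the right has a five-membered ring with three nitrogens and two carbons in it, and no formal charges. In order, that ring reads N6, N1, N2, C7, C8. The one new bond is N6-N1, joining the imine nitrogen to the far end of the diazo group, and no bond breaks as drawn. N6 is now bonded to three atoms: the aryl carbon, C8 and N1. With the ring written in localised form, N6-C8 and C7-N2 drop to single bonds and C8-C7 rises to a double bond.

The geometries come from B3LYP-D3(BJ)/def2-SVP and stay the same at both levels; reaction energies are differences between the reactant and the product, each at its lowest located minimum; the comparison is of electronic energies in the gas phase. This step's reaction energy is -17.2 kcal/mol at B3LYP-D3(BJ)/def2-SVP and -14.8 kcal/mol at B3LYP-D3(BJ)/def2-TZVP: the reaction energy shifts by +2.4 kcal/mol. Among the 92 steps counted for this class, the median shift is +2.3 kcal/mol and eight of ten fall between +1.9 kcal/mol and +2.8 kcal/mol; this step, one of those counted, lies inside that span. As to a further step of the class, the reaction energy at B3LYP-D3(BJ)/def2-TZVP is estimated as the one at B3LYP-D3(BJ)/def2-SVP plus 2.3 kcal/mol, with a margin of 0.5 kcal/mol, that span's farthest reach from its median; what the margin covers is the shift's spread among the counted steps, not the error of either level. Applied to this step, the rule turns -17.2 kcal/mol into -14.9 kcal/mol (plus 2.3 kcal/mol); the value computed at B3LYP-D3(BJ)/def2-TZVP is -14.8 kcal/mol; 0.1 kcal/mol apart, inside the margin.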